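Which way round does this alkyne add to the silyl diene, and what barrier does each orientation have?

Let us begin with the drawing, before any number. The diene is `C[Si](C)(C)/[CH:4]=[CH:5]/[C:8](C)=[CH2:1]` and the alkyne is `N#C[C:7]#[CH:2]`. Look at the diene's two ends. C4 carries the trimethylsilyl group and a hydrogen, and C1 is a bare methylene end. Next to C1 stands C8, which carries the methyl group, and between C8 and C4 stands C5, which bears a hydrogen. Now look at the alkyne. C7 carries the cyano group and C2 carries a hydrogen.

Each alkyne carbon must bond to one end of the diene, so there are two ways to pair them. Path 1 is drawn `C[Si](C)(C)/[CH:4]=[CH:5]/[C:8](C)=[CH2:1].N#C[C:7]#[CH:2]>>C[Si](C)(C)[C@H:4]1[CH:5]=[C:8](C)[CH2:1][CH:2]=[C:7]1C#N`. Here C1-C2 and C4-C7 form, and the product is `CC1=C[C@H]([Si](C)(C)C)C(C#N)=CC1`, with the silyl and cyano groups on neighbouring ring carbons. Path 2 is drawn `C[Si](C)(C)/[CH:4]=[CH:5]/[C:8](C)=[CH2:1].N#C[C:7]#[CH:2]>>C[Si](C)(C)[C@@H:4]1[CH:5]=[C:8](C)[CH2:1][C:7](C#N)=[CH:2]1`. Here C1-C7 and C4-C2 form, and the product is `C[C:8]1=[CH:5][C@@H:4]([Si](C)(C)C)[CH:2]=[C:7](C#N)[CH2:1]1`, where the ring carbon C2 stands between the carbon with the silyl group and the carbon with the cyano group. Both products have a six-membered ring. On both paths C8-C5 rises to a double bond, C1-C8 and C5-C4 drop to single bonds, and the alkyne's carbon-carbon bond drops to a double bond.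

What would one expect from the structures alone? A forecaster working blind looked at orbital coefficients. The forecaster reasoned that the alkyne's larger empty-orbital coefficient would lie on C2. It reasoned that C2 should bond to the diene end with the larger filled-orbital coefficient. The forecaster thought that the silyl group on C4 would push that coefficient to C1. It judged that the inner methyl group should matter less than the terminal silyl group. The forecaster thought that path 2 would be a little more comfortable at C4, but that the penalty on path 1 should be small. The forecaster expected that path 1 would have the lower barrier.

Now the barriers. Unless something else is named, an energy here is an electronic energy at ωB97M-V/def2-TZVP on geometries from B3LYP-D3(BJ)/def2-SVP in the gas phase and a barrier is counted from the separated molecules. The blind forecast that path 1 would have the lower barrier does not hold: the barrier in electronic energy above the separated molecules at ωB97M-V/def2-TZVP//B3LYP-D3(BJ)/def2-SVP in the gas phase on path 1, 19.6 kcal/mol, and that on path 2, 20.3 kcal/mol, are about the same.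

Set side by side, the barrier in electronic energy above the separated molecules at ωB97M-V/def2-TZVP//B3LYP-D3(BJ)/def2-SVP in the gas phase of path 2 and that of path 1 lie 0.7 kcal/mol apart, which counts as about the same. Path 1 and path 2 lie too close to name a winner.

Next, let us walk up to each transition state, where the reacting atoms form a ring of six atoms. We need a yardstick for the bonds as well as their lengths. By bond order is meant the Wiberg bond order in the IAO basis, at B3LYP-D3(BJ)/def2-SVP.

Take path 1 now. The optimised saddle point has 2.04 Å for C1-C2 and 2.71 Å for C4-C7 at the transition state of path 1. Reading those two bonds against each other, at the transition state of path 1, C1-C2 is further along than C4-C7.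

Turn then to path 2, whose saddle point has 2.42 Å for C1-C7 and 2.18 Å for C4-C2 at the transition state of path 2.

How far have the two saddle points come overall? The mean share of their change in bond order that the two forming bonds have made at the transition state of path 1, 28%, and that at the transition state of path 2, 28%, are about the same. Placed on the path from start to product, the transition state is early in both paths.

And how evenly do the two new bonds grow on each path? The synchronicity at the transition state of path 2, 0.82, is larger than that at the transition state of path 1, 0.55.

What about the two products, measured against the starting molecules? The reaction energy in electronic energy between the separate, relaxed molecules of the two sides at ωB97M-V/def2-TZVP//B3LYP-D3(BJ)/def2-SVP in the gas phase on path 1, -69.4 kcal/mol, and that on path 2, -70.0 kcal/mol, are about the same.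

For comparison, the barrier in electronic energy above the separated molecules at B3LYP-D3(BJ)/def2-SVP in the gas phase on path 2, 14.0 kcal/mol, is higher than that on path 1, 10.8 kcal/mol.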